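Start with what you can read off the drawings. Here is the dipole: `O=C1CC[N+:5](=[CH2:9])[N-:1]1`. The ring has five atoms and holds a carbonyl group. N5 carries a formal plus charge and a double bond to the methylene carbon C9, and its ring neighbour N1 carries a formal minus charge and sits next to the carbonyl carbon. The other molecule is the alkene `C1CC([CH:3]=[CH2:2])C1`. C3 bears the cyclobutyl group, and C2 is a bare methylene end.

What has to happen? C9 and N1 each bond to one alkene carbon, and two new bonds form. C9-N5 drops to a single bond, and C2-C3 drops to a single bond. Which alkene carbon goes where? There are two orientations. In one, C9-C2 and N1-C3 form and the substituted carbon ends up at nitrogen, as in `O=C1CC[N:5]2[CH2:9][CH2:2][C@@H:3](C3CCC3)[N:1]12` and `O=C1CC[N:5]2[CH2:9][CH2:2][C@H:3](C3CCC3)[N:1]12`. These are mirror images, and each path with this orientation gives both. In the other, C9-C3 and N1-C2 form and the substituted carbon ends up at carbon, as in `O=C1CCN2C[C@@H](C3CCC3)CN12`. Each orientation comes with an exo and an endo transition state, and that gives four paths: the exo substituted carbon at nitrogen path, the exo substituted carbon at carbon path, the endo substituted carbon at carbon path and the endo substituted carbon at nitrogen path.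

What would you guess from these drawings alone? The forecaster reasoned that the empty orbital of the dipole would be largest at C9, and it reasoned that the alkyl group would polarise the filled orbital of the alkene toward C2. The forecaster expected that the pairing of C9 with C2 would dominate. Both paths with the substituted carbon at nitrogen should lie below both paths with the substituted carbon at carbon. The forecaster thought that the cyclobutyl group would have no orbitals to offer the dipole. It judged that exo would lie below endo in each orientation. The forecaster reasoned that the orientation penalty would be the larger effect, so the endo path at nitrogen should still lie below the exo path at carbon.

The level is ωB97M-V/def2-TZVP//B3LYP-D3(BJ)/def2-SVP in the gas phase, the energies are given in electronic energy and a barrier is counted from the separated molecules, unless something else is named. The blind forecast that the barriers would rise in the order the exo substituted carbon at nitrogen path, the endo substituted carbon at nitrogen path, the exo substituted carbon at carbon path and the endo substituted carbon at carbon path holds as far as the calculation tells them apart: in rising order of the barrier in electronic energy above the separated molecules at ωB97M-V/def2-TZVP//B3LYP-D3(BJ)/def2-SVP in the gas phase: the endo substituted carbon at nitrogen path, 8.5 kcal/mol, and the exo substituted carbon at nitrogen path, 8.5 kcal/mol, about the same; the exo substituted carbon at carbon path, 10.3 kcal/mol, and the endo substituted carbon at carbon path, 10.7 kcal/mol, about the same.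

Now follow each path to its transition state. For what comes next, by bond order is meant the Wiberg bond order in the IAO basis, by charge the IAO charge, at B3LYP-D3(BJ)/def2-SVP. How far have the new bonds come? C9-C2 has covered 40% of the way to its product bond order at the transition state of the exo substituted carbon at nitrogen path, and N1-C3 has covered 25% of the way to its product bond order. Turn the alkene round: C9-C3 has covered 40% of the way to its product bond order at the transition state of the exo substituted carbon at carbon path, and N1-C2 has covered 31% of the way to its product bond order. Stay with that orientation and take the other shape: C9-C3 has covered 41% of the way to its product bond order at the transition state of the endo substituted carbon at carbon path, and N1-C2 has covered 33% of the way to its product bond order. Then the remaining path: C9-C2 has covered 42% of the way to its product bond order at the transition state of the endo substituted carbon at nitrogen path, and N1-C3 has covered 26% of the way to its product bond order. Where do these structures sit along the way? The transition state is early in all four paths.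

And the charge on the methylene end C2? You find a charge of -0.32 e on C2 at the transition state of the exo substituted carbon at nitrogen path, and beside it a charge of -0.24 e on C2 at the transition state of the exo substituted carbon at carbon path.

Back to the common zero, and look closely at the pair at nitrogen: the barrier in electronic energy above the separated molecules at ωB97M-V/def2-TZVP//B3LYP-D3(BJ)/def2-SVP in the gas phase of the endo substituted carbon at nitrogen path and that of the exo substituted carbon at nitrogen path lie 0.0 kcal/mol apart, which counts as about the same. The endo substituted carbon at nitrogen path and the exo substituted carbon at nitrogen path lie too close to name a winner. How do the two paths at carbon stand against that pair? The barrier in electronic energy above the separated molecules at ωB97M-V/def2-TZVP//B3LYP-D3(BJ)/def2-SVP in the gas phase of the exo substituted carbon at carbon path lies 1.8 kcal/mol above that of the endo substituted carbon at nitrogen path. For the other shape, the barrier in electronic energy above the separated molecules at ωB97M-V/def2-TZVP//B3LYP-D3(BJ)/def2-SVP in the gas phase of the endo substituted carbon at carbon path lies 2.2 kcal/mol above that of the endo substituted carbon at nitrogen path.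

What about the products? In rising order of the reaction energy in electronic energy between the separate, relaxed molecules of the two sides at ωB97M-V/def2-TZVP//B3LYP-D3(BJ)/def2-SVP in the gas phase: the endo substituted carbon at nitrogen path, -47.4 kcal/mol, and the exo substituted carbon at nitrogen path, -47.4 kcal/mol, about the same; the endo substituted carbon at carbon path, -45.4 kcal/mol, and the exo substituted carbon at carbon path, -45.4 kcal/mol, about the same. Does the reaction energy go along with the barrier here?

Among the four paths, in every pair that differs in both, the lower barrier in electronic energy above the separated molecules at ωB97M-V/def2-TZVP//B3LYP-D3(BJ)/def2-SVP in the gas phase goes with the lower reaction energy between the separate, relaxed molecules of the two sides.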